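Question: how does `O=[CH:7][NH:6][C:3](=O)[NH2:8]` fall apart into `[H][H]` and two molecules of `N=C=O` in one elementary step, and what does that step cost?

Read the drawn structure from one side to the other. C7 is a formyl carbon: it carries an oxygen, the hydrogen H7 and the nitrogen N6. N6 bears one hydrogen and joins C7 to C3. C3 is a urea-type carbonyl carbon, bonded to its own oxygen and to the terminal amino nitrogen N8, which carries H8. The products tell which bonds change. C7-H7 breaks, N8-H8 breaks and C3-N6 breaks, while H8-H7 forms. N6-C7 rises to a double bond, and N8-C3 rises to a double bond, so each carbonyl carbon leaves with one nitrogen. The reacting atoms H8, N8, C3, N6, C7 and H7 form a ring of six atoms at the transition state.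

Three questions stay open. How long are the four forming and breaking bonds at the saddle point? How far has each come? What do the two hydrogens look like when they meet, one from carbon and one from nitrogen?

The saddle point and the energies at B97-D3/def2-mSVP are those of the data set of Grambow, Pattanaik and Green: electronic energies in the gas phase, each side as the set optimised it, the molecules of a side together as one complex. The set checked that the motion of the imaginary mode fits the bonds that change and reports no path followed down from the saddle point. Bond orders (Wiberg, IAO basis) and IAO charges are ours, at B3LYP-D3(BJ)/def2-SVP on the set's geometries, as is any energy named at that level.

The optimised saddle point has lengths of 0.86 Å for H8-H7 and 1.64 Å for C7-H7 and 1.97 Å for C3-N6 and 1.49 Å for N8-H8 at the transition state. For scale, the reactant shows C7-H7 measuring 1.10 Å in the reactant, C3-N6 measuring 1.41 Å and N8-H8 measuring 1.02 Å. The new bond can be set against H8-H7 measuring 0.75 Å in the products' complex.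

On how far the breaking bonds have come: C7-H7 stands at 71% of its change in bond order at the transition state, N8-H8 stands at 70% of its change in bond order, and C3-N6 stands at 66% of its change in bond order. For the two bonds to hydrogen, C7-H7 and N8-H8 are about equally far along at the transition state. For the new bond, H8-H7 stands at 59% of its change in bond order at the transition state. Across the ring, on average the four forming and breaking bonds stand at 67% of their change in bond order, and this is a late transition state. The two bonds that become cumulated double bonds show a bond order of 1.65 for N6-C7 at the transition state and a bond order of 1.66 for N8-C3.

Now the hydrogens. The charges give H7 with a charge of 0.13 e in the reactant and H7 with a charge of -0.09 e at the transition state. Its partner appears as H8 with a charge of 0.26 e in the reactant and H8 with a charge of 0.15 e at the transition state.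

How high is the saddle point? The calculation finds a barrier of 69.2 kcal/mol above the reactant. The two sides are set apart by a reaction energy of 29.5 kcal/mol. The way back has a reverse barrier of 39.8 kcal/mol above the products' complex. A second calculation, at the more reliable ωB97M-V/def2-TZVP//B3LYP-D3(BJ)/def2-SVP, gives this step a forward barrier of 84.2 kcal/mol and a reaction energy of +38.5 kcal/mol.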